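All the forecaster could see were the drawn structures, the bonds that change and what was asked. No energy, length or bond order reached it. A chemist handed the same scheme would begin in the same place, with the step as drawn: `c1cc(/[C:6](=[CH:8]\COC[CH:9]=[CH2:2])[CH:5]=[CH2:1])ccn1>>c1cc([C:6]2=[CH:5][CH2:1][CH2:2][C@@H:9]3COC[C@@H:8]32)ccn1`.

As drawn, from left to right, this step is an intramolecular Diels-Alder reaction.

Read it as you would read any scheme on the board. A pyridine ring hangs on C6. C6 is double-bonded to C8 and also carries a vinyl group made of C5 and C1, with C1 as its free end. From C8 a short tether of methylene, oxygen and methylene runs to C9, and C9 is double-bonded to C2, the free end of a plain terminal alkene. Two bonds form, C8-C9 and C1-C2. C8 and C9 stand at the two ends of the tether, so C8-C9 closes an ether ring. C1-C2 joins the two free ends, so it closes a carbon ring. In the drawn product a six-membered carbon ring is fused to a five-membered ether ring, and the pyridine ring stays on as a substituent. On paper C8-C6 drops to a single bond, C5-C1 drops to a single bond, C9-C2 drops to a single bond, and C6-C5 rises to a double bond.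

From these structures the forecaster reasoned that neither partner was activated in any strong way. The forecaster judged the alkene to be plain and the pyridyl group on C6 to be only mildly electron-withdrawing. The electronic push should then be weak, and the barrier should be that of an unactivated system. The forecaster expected the tether to soften that barrier somewhat, because it would spare much of the cost of bringing the two ends together.

On the new bonds, the forecaster reasoned that the short tether would pull C8 and C9 toward each other before the remote ends could meet. It mistakenly expected the pyridyl group, which is an acceptor rather than a donor, to ease any electron deficiency near C6 and C5. C8-C9 should therefore be the shorter partial bond, and C1-C2 should trail it. Both should still be longer than in the product, and the diene should have flattened only in part. The forecaster concluded that the transition state would be central.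

Now for what the calculation finds. Barriers are counted from the reactant at its lowest located minimum; unless something else is named they are given in free energy (harmonic, 1 atm), in the gas phase, at ωB97M-V/def2-TZVP//B3LYP-D3(BJ)/def2-SVP. The path runs in one stage. Taking the two ends of the step, the calculation has a reaction energy in free energy (harmonic, 1 atm) between the separate, relaxed molecules of the two sides at ωB97M-V/def2-TZVP//B3LYP-D3(BJ)/def2-SVP in the gas phase that comes to -35.5 kcal/mol. The climb to the saddle point comes out as a 29.4 kcal/mol barrier in free energy (harmonic, 1 atm) above the reactant at its lowest located minimum at ωB97M-V/def2-TZVP//B3LYP-D3(BJ)/def2-SVP in the gas phase. The blind forecast of 28.0 kcal/mol for the barrier in free energy (harmonic, 1 atm) above the reactant at its lowest located minimum at ωB97M-V/def2-TZVP//B3LYP-D3(BJ)/def2-SVP in the gas phase lies 1.4 kcal/mol under the calculated value and counts as a hit.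

Next comes the geometry of the saddle point, where the ring fusion is cis. The tether bond stands with C8-C9 at 2.33 Å at the transition state. The forecast of 2.18 Å for C8-C9 is 0.15 Å shorter than the calculated value and counts as a hit. The bond between the free ends stands with C1-C2 at 2.19 Å. The forecast of 2.32 Å for C1-C2 is 0.13 Å longer than the calculated value and counts as a hit. But the guess that C8-C9 would be the shorter partial bond, with C1-C2 trailing, does not hold. For scale, the finished bonds appear as C8-C9 at 1.55 Å at the product end of the path and C1-C2 at 1.53 Å.

Lengths are one ruler, and electron counts are another. The bond orders are of Wiberg's kind, in the IAO basis and the charges are IAO charges, at B3LYP-D3(BJ)/def2-SVP. The outer ends start from C1 with a charge of -0.28 e at the reactant end of the path and C2 with a charge of -0.29 e. At the saddle point they appear as C1 with a charge of -0.24 e at the transition state and C2 with a charge of -0.27 e. The inner ends start from C8 with a charge of -0.14 e at the reactant end of the path and C9 with a charge of -0.14 e, and the saddle point has C8 with a charge of -0.15 e at the transition state and C9 with a charge of -0.14 e.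

The bond order of C8-C9 at the transition state, 0.31, is smaller than that of C1-C2, 0.39. Along the old framework the calculation has a bond order of 1.33 for C6-C5 at the transition state, a bond order of 1.46 for C8-C6 and a bond order of 1.50 for C5-C1. The alkene part shows a bond order of 1.53 for C9-C2.

How far along the path does that place the saddle point? C8-C9 stands at 31% of its change in bond order. C1-C2 stands at 38% of its change in bond order. On average the two forming bonds stand at 34% of their change in bond order. The blind forecast that the transition state would be central does not hold: the transition state is early.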